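In `CC[S:8]([CH2:9][CH3:7])=[N:2]S(=O)(=O)c1ccoc1`, the sulfur S8 carries two ethyl groups and a doubly bonded nitrogen, N2, and N2 carries a sulfonyl group. The sulfonyl sulfur has two oxygens and a bond to a carbon of a furan ring, and that carbon is one atom removed from the carbon next to the ring oxygen. The reaction as drawn is `CC[S@@:8]([CH2:9][CH3:7])=[N:2]S(=O)(=O)c1ccoc1>>[CH2:7]=[CH2:9].CC[S:8][NH:2]S(=O)(=O)c1ccoc1`. The step drawn here, read from left to right, is a syn elimination of a sulfilimine over five centres, the nitrogen taking the beta hydrogen, giving an alkene and a sulfenamide. In the ethyl group that reacts, C9 is the methylene carbon bonded to S8, and C7 is the methyl carbon that bears H7. H7 passes from C7 to N2: the H7-C7 bond breaks and the H7-N2 bond forms. The C9-S8 bond breaks, and C7-C9 rises to a double bond in ethene, `[CH2:7]=[CH2:9]`. The sulfur-nitrogen bond is drawn double in the reactant and single in the sulfenamide, `CC[S:8][NH:2]S(=O)(=O)c1ccoc1`. In that product N2 bears the former H7 and the sulfonyl group, and S8 is bonded to N2 and one ethyl group. The barriers told here are electronic energies, all at B3LYP-D3(BJ)/def2-SVP; a solvent model enters by single points alone, on the geometries optimised in the gas phase; barriers are heights above the reactant at its lowest located minimum. This step has a barrier of 23.4 kcal/mol in the gas phase and one of 27.6 kcal/mol in a conductor-like polarizable continuum model of acetonitrile; that makes a shift of +4.2 kcal/mol. With 75 steps of this class counted, the median shift of the barrier is +3.2 kcal/mol; eight of ten lie between +1.2 kcal/mol and +4.6 kcal/mol; this step is one of the counted; it lies within that span. When a further step of the class is taken up, its barrier in the gas phase plus 3.2 kcal/mol stands for the one in the conductor-like model of acetonitrile, in most cases within 2.0 kcal/mol, the farthest that the span runs from its median; the margin tells how well the one medium's barrier can stand in for the other's, nothing on the continuum model's accuracy; with 2.0 kcal/mol of margin on 3.2 kcal/mol, eight cases of ten share the sign of the shift, while its size runs from +1.2 kcal/mol to +4.6 kcal/mol. Carried out on this step, the rule gives 23.4 kcal/mol plus 3.2 kcal/mol, that is 26.6 kcal/mol, and the calculation in the conductor-like model of acetonitrile has 27.6 kcal/mol; the two lie 1.0 kcal/mol apart, inside the margin; had nothing been added, 4.2 kcal/mol would lie between the two.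

How often such an estimate holds was counted on some computed cases of the class; for further cases it may hold less often.

On the same geometries the more reliable ωB97M-V/def2-TZVP gives this step a gas-phase barrier of 35.3 kcal/mol.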